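Start with the drawing. The reactant `C[C@H:5]1[C:4](=[O:2])[CH2:1][CH:9]=[C:6]1c1ccc(Cl)cc1` is a five-membered ring ketone. C4 is the carbonyl carbon, double-bonded to O2, and C1 beside it is a plain methylene carrying two hydrogens. C9 and C6 share the ring double bond. C9 has one hydrogen, and C6 bears the chlorophenyl group. C5 stands between C6 and C4 and carries a methyl group and one hydrogen. It is the stereocentre. The chlorine sits out on the aryl ring, and no bond to it changes. The second reactant, `C[C@@H:5]1[C:4](=[O:2])[CH2:1][CH:9]=[C:6]1c1ccc(Cl)cc1`, has the same connections and the opposite handedness at C5. The two are mirror images, and either enantiomer can take either of the paths that follow.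

Both paths break the same two bonds, C5-C4 and C1-C4, and C4 leaves with O2 as carbon monoxide, `[C-]#[O+]`. A diene stays behind: C5-C6 rises to a double bond, C9-C1 rises to a double bond, and C6-C9 drops to a single bond, while C4-O2 rises to a triple bond in the carbon monoxide. The Z-alkene path is written `C[C@H:5]1[C:4](=[O:2])[CH2:1][CH:9]=[C:6]1c1ccc(Cl)cc1>>C/[CH:5]=[C:6](\c1ccc(Cl)cc1)[CH:9]=[CH2:1].[C-:4]#[O+:2]`. The E-alkene path is written `C[C@@H:5]1[C:4](=[O:2])[CH2:1][CH:9]=[C:6]1c1ccc(Cl)cc1>>C/[CH:5]=[C:6](/c1ccc(Cl)cc1)[CH:9]=[CH2:1].[C-:4]#[O+:2]`. The two paths go by the name of the alkene they leave. In `[CH2:1]=[CH:9]/[C:6](=[CH:5]/C)c1ccc(Cl)cc1` the methyl on C5 is cis to the chlorophenyl group on C6. In `[CH2:1]=[CH:9]/[C:6](=[CH:5]\C)c1ccc(Cl)cc1` that methyl is cis to the vinyl end, C9-C1.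

The forecaster pictured the ring unfolding with the methyl on C5 swinging one of two ways. Toward the aryl side it would end up in the Z-alkene, and toward the vinyl side it would end up in the E-alkene. The forecaster argued that the aryl ring would stay roughly in the ring plane during the whole process. The forecaster reasoned that a methyl beside that flat ring would twist it out of conjugation already at the transition state. The forecaster mistakenly thought that on the other side the methyl would meet only the small hydrogen on C9, but as the ring opens that hydrogen points away, and a methyl on that side swings in toward the C1 methylene. The forecaster expected that the E-alkene path would have the lower barrier. The forecaster also guessed a size for the gap between the two.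

Energies next. What follows is electronic energy at ωB97M-V/def2-TZVP on geometries from B3LYP-D3(BJ)/def2-SVP in the gas phase wherever nothing else is named, with each barrier counted from the reactant at its lowest located minimum. Now the barriers. The blind forecast that the E-alkene path would have the lower barrier does not hold: the barrier in electronic energy above the reactant at its lowest located minimum at ωB97M-V/def2-TZVP//B3LYP-D3(BJ)/def2-SVP in the gas phase on the E-alkene path, 59.5 kcal/mol, is higher than that on the Z-alkene path, 55.6 kcal/mol. The blind forecast of 2.0 kcal/mol for the gap by which the E-alkene path would lie below the other, both barriers taken in electronic energy above the reactant at its lowest located minimum at ωB97M-V/def2-TZVP//B3LYP-D3(BJ)/def2-SVP in the gas phase, came out 5.9 kcal/mol too large.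

Back to the two breaking bonds, on the Z-alkene path. The optimised structure has C5-C4 at 2.10 Å and C1-C4 at 2.13 Å at the Z-alkene transition state. The bond orders are of Wiberg's kind, in the IAO basis, at B3LYP-D3(BJ)/def2-SVP. C1-C4 and C5-C4 are about equally far along at the Z-alkene transition state. Taking the pair as one, the two breaking bonds have made 58% of their change in bond order on average at the Z-alkene transition state, and the structure comes to a synchronicity of 0.99 at the Z-alkene transition state.

Same questions for the E-alkene path. Its saddle point has C5-C4 at 2.02 Å and C1-C4 at 2.27 Å at the E-alkene transition state. Here the two breaking bonds have made 59% of their change in bond order on average, and the structure comes to a synchronicity of 0.89 at the E-alkene transition state. As for where each saddle point sits on its path, the transition state is central in both paths.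

That leaves the verdict. The Z-alkene path is favoured over the E-alkene path, of the paths computed, and the barrier in electronic energy above the reactant at its lowest located minimum at ωB97M-V/def2-TZVP//B3LYP-D3(BJ)/def2-SVP in the gas phase of the Z-alkene path lies 3.9 kcal/mol below that of the E-alkene path.

Where do the two saddle points part? Take one bond at a time. C5-C4 at the Z-alkene transition state, 2.10 Å, is longer than that bond at the E-alkene transition state, 2.02 Å. C1-C4 at the Z-alkene transition state, 2.13 Å, is shorter than that bond at the E-alkene transition state, 2.27 Å. As for the progress of the pair, the mean share of their change in bond order that the two breaking bonds have made at the E-alkene transition state, 59%, and that at the Z-alkene transition state, 58%, are about the same. On the balance between the two bonds, the synchronicity at the Z-alkene transition state, 0.99, is larger than that at the E-alkene transition state, 0.89.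

The product side is the next thing to set beside the barriers. The reaction energy in electronic energy between the separate, relaxed molecules of the two sides at ωB97M-V/def2-TZVP//B3LYP-D3(BJ)/def2-SVP in the gas phase on the E-alkene path, 26.6 kcal/mol, is higher than that on the Z-alkene path, 25.1 kcal/mol. One more pair of barriers belongs in these notes. The barrier in electronic energy above the reactant at its lowest located minimum at B3LYP-D3(BJ)/def2-SVP in the gas phase on the Z-alkene path, 53.6 kcal/mol, is lower than that on the E-alkene path, 57.0 kcal/mol.

What about the C5-C4 distance at the transition state: does it go with the barrier here?

In this pair the lower barrier in electronic energy above the reactant at its lowest located minimum at ωB97M-V/def2-TZVP//B3LYP-D3(BJ)/def2-SVP in the gas phase goes with the longer C5-C4 distance at the transition state.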